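`[CH2:2]=[N+:6]=[N-:1].Fc1cc(F)cc(C[C:3]#[CH:8])c1>>Fc1cc(F)cc(C[C:3]2=[CH:8][CH2:2][N:6]=[N:1]2)c1`

`[CH2:2]=[N+:6]=[N-:1].CN(C)C(=O)C[C:3]#[CH:8]>>CN(C)C(=O)C[C:3]1=[CH:8][CH2:2][N:6]=[N:1]1`

One class holds both reactions shown: taken from left to right as drawn, either one is a 1,3-dipolar cycloaddition of a diazo compound to an alkyne.

A single group differs between the two reactions: the 3,5-difluorophenyl member has a 3,5-difluorophenyl ring where the dimethylcarbamoyl member has a dimethylcarbamoyl group, bonded through its carbonyl carbon. On the left-hand side of each reaction stand two separate molecules: the diazo compound, whose methylene carbon C2 is double-bonded to the central nitrogen N6, with the terminal nitrogen N1 beyond it, and a terminal alkyne, with C3 triple-bonded to C8, which bears the hydrogen. On the right-hand side stands one molecule with a five-membered ring of C3, C8, C2, N6 and N1. The right-hand side has two bonds that the left-hand side lacks: C2-C8 forms between the methylene carbon and the terminal carbon of the alkyne, and N1-C3 forms between the terminal nitrogen and the inner carbon of the alkyne. No bond is lost outright, but C2-N6 drops to a single bond and C8-C3 drops to a double bond within the ring. The formal charges on N6 and N1 are gone. The changed group stands on no atom whose bonds change: on each side of each reaction it is attached to a methylene carbon, and that methylene carbon is bonded to C3.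

Both reaction energies are defined alike: the difference between the separate, relaxed molecules of the two sides, with the left-hand side subtracted; what is compared throughout is the reaction energy at B3LYP-D3(BJ)/def2-SVP in the gas phase; reactants and products keep the structures optimised at B3LYP-D3(BJ)/def2-SVP, where their harmonic frequencies are computed as well; a difference of 1.0 kcal/mol or less is too close to call; above that, the lower reaction energy is the more negative or less positive one; the conditions behind a free energy are an ideal gas at 1 atm for each molecule, and 298.15 K; both reactions join two molecules into one; the entropy lost with the free motion of two molecules enters only the free energy, with a plus sign.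

The reaction energies in electronic energy are -56.2 kcal/mol (the 3,5-difluorophenyl member) and -57.5 kcal/mol (the dimethylcarbamoyl member): a difference of 1.3 kcal/mol, and the dimethylcarbamoyl member lies lower.

Taken in free energy, the reaction energy is -39.2 kcal/mol in the 3,5-difluorophenyl member's case and -39.5 kcal/mol in the dimethylcarbamoyl member's: too close to call, the difference being 0.3 kcal/mol.

Run the dimethylcarbamoyl member's reaction forwards and the 3,5-difluorophenyl member's backwards, on paper: the energy of that exchange is the dimethylcarbamoyl member's reaction energy less the 3,5-difluorophenyl member's.

Between electronic energy and free energy the shifts in reaction energy are +17.0 kcal/mol for the 3,5-difluorophenyl member, +18.0 kcal/mol for the dimethylcarbamoyl member; the difference between the two changes by 1.0 kcal/mol, from -1.3 kcal/mol to -0.3 kcal/mol.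

In this class, where 329 pairs of 315 reactions are counted, the median sizes are 17.5 kcal/mol for the shift of a reaction energy and 0.5 kcal/mol for the change of a difference; in eight pairs out of ten the change stays at 1.3 kcal/mol or less; ranking is possible in electronic energy for 261 pairs: in free energy the ranking comes out the same in 231, opposite in none, too close to call in 30; this pair was itself counted.

If a further pair from the class is to be judged, take the difference as it stands in electronic energy and use that value in free energy: eight pairs out of ten stay within 1.3 kcal/mol; in 231 of the 261 ranked pairs the lower member stays the same; single reaction energies are shifted at least twice as much, 17.5 kcal/mol against 0.5 kcal/mol in the median; what is measured is the change of the kind of energy, not the error of the harmonic treatment.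

Carried over unchanged, this pair's difference would be off by 1.0 kcal/mol, within the 1.3 kcal/mol allowed; and a ranking is possible in electronic energy (the dimethylcarbamoyl member lower) but not in free energy.

How often such an estimate holds was counted on some computed cases of the class; for further cases it may hold less often.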